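In `NC(=O)C[N:1]1C[CH2:2]1>>NC(=O)C[NH+:1]1C[CH-:2]1`, the bond to make is N1-H2 and the bond to break is C2-H2. Sorted by what happens to the bonds, this step stands with steps that start from one molecule, from two public data sets, recomputed alike, in which likewise a hydrogen-nitrogen bond forms and a carbon-hydrogen bond breaks. Membership goes by the changing bonds and by which of them share an atom, not by what else the molecule bears; the largest member has 9 non-hydrogen atoms.

The reactant is an aziridine: a saturated three-membered ring built from N1, C2 and one unlabelled methylene carbon. N1 is a neutral tertiary amine nitrogen with three bonds, two of them to the ring carbons and the remaining one to a methylene carbon outside the ring. That outer methylene carbon carries a primary amide group, whose carbonyl carbon bears the oxygen and a terminal amino nitrogen. C2 is a neutral ring methylene carbon, bonded to N1 and to the other ring carbon, and it carries two hydrogens, of which H2 is the one that departs. N1 and C2 are directly bonded neighbours, so H2 passes between adjacent atoms of one ring, and the step runs within a single molecule. In the product, the former H2 stands on N1, which now bears a formal positive charge, while C2 bears a single hydrogen and a formal negative charge.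

Both barriers are electronic energies in the gas phase, counted from the minimum at the reactant end of the path, on geometries from B3LYP-D3(BJ)/def2-SVP. This step's barrier is 70.1 kcal/mol at B3LYP-D3(BJ)/def2-SVP and 69.2 kcal/mol at ωB97M-V/def2-TZVP: it moves by -0.9 kcal/mol. Eight of ten of the 223 steps of its class computed alike show a move between -2.2 kcal/mol and +1.9 kcal/mol, with a median of -0.8 kcal/mol: this step lies inside that span. The class moves by -0.8 kcal/mol in the median, by less than its allowance; on a single step the median may help or not; the barrier at ωB97M-V/def2-TZVP of a next step computed alike is estimated by its barrier at B3LYP-D3(BJ)/def2-SVP with the class's median added, give or take 2.7 kcal/mol: eight of ten or more of the counted steps lay inside. This step itself: 70.1 kcal/mol at B3LYP-D3(BJ)/def2-SVP against 69.2 kcal/mol at ωB97M-V/def2-TZVP, 0.9 kcal/mol apart; with the median added 69.3 kcal/mol, 0.1 kcal/mol apart: within the allowance. This step is itself among the 223 steps counted.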